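I start with the reactant, `CN(C)[C:6]1=[CH:7][CH:3]=[CH:4]C[CH2:8]1`. It is a six-membered ring. C6 bears the dimethylamino group and is drawn double-bonded to C7. C7 is joined to C3, and C3 is drawn double-bonded to C4. On the other side of C6 sits C8, a saturated ring carbon that carries H8. One further methylene group links C8 to C4 and closes the ring.

Now the product, `CN(C)[C:6]1=[CH:8]C[CH2:4][CH:3]=[CH:7]1`. The former H8 stands on C4. The dimethylamino group is still on C6. I list what the drawings demand. H8-C8 breaks. H8-C4 forms. C8-C6 rises to a double bond. C6-C7 drops to a single bond. C7-C3 rises to a double bond. C3-C4 drops to a single bond. A hydrogen moves from one end of a five-carbon chain to the other end, and the two double bonds shift along that chain.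

I have questions. Where does H8 stand at the points of the path? Where does the transition state lie? How high is the barrier? Does H8 leave C8 and then reach C4, or do the two events run as one?

I fix my terms. For the bonds, by bond order is meant the Wiberg bond order in the IAO basis, by charge the IAO charge. For the energies, unless something else is named, an energy here is an electronic energy at B3LYP-D3(BJ)/def2-SVP in the gas phase, and a barrier is counted from the minimum at the reactant end of the path.

I go to the reactant end and look at H8 and its two carbon neighbours. In the calculation, 7% into the stretch of the path in which the bonds change, the electronic energy at B3LYP-D3(BJ)/def2-SVP in the gas phase stands at 20.7 kcal/mol above the minimum at the reactant end of the path; H8-C4 is 1.99 Å long (bond order 0.05), H8-C8 is 1.13 Å long (0.86).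

Next I move on to the top of the profile. The things to watch there are the same two distances and the same two bond orders. At the summit, 50% into that stretch the energy stands at 44.7 kcal/mol; H8-C4 is 1.50 Å long (bond order 0.44), H8-C8 is 1.53 Å long (0.43).

That point needs its place on the path. On this count, the transition state comes at 50% of the stretch of the path in which the bonds change.

Now the height. The path's own level yields a barrier of 44.7 kcal/mol in electronic energy above the minimum at the reactant end of the path at B3LYP-D3(BJ)/def2-SVP in the gas phase. A single-point energy on the same geometries comes out as a barrier of 46.4 kcal/mol in electronic energy above the minimum at the reactant end of the path at ωB97M-V/def2-TZVP//B3LYP-D3(BJ)/def2-SVP in the gas phase.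

One question is still open, the order of the two events at H8. The computed bond orders settle it: along the path H8-C8 and H8-C4 change together.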